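The same atoms, the same ring systems and the same ether link stand on both sides of this step, and one drawing serves for start and end: `c1cc2occc2c(Oc2c[cH:1][c:5](-[c:2]3[cH:6]ncc4nc[n:7][n:8]43)[c:3]([CH3:4])c2)n1`. Along the chain, a pyridine ring fused to a furan ring carries an ether oxygen on the carbon beside its ring nitrogen. That oxygen leads to a benzene ring at the carbon opposite C5, and the benzene ring holds a methyl group on C3. At C5 the benzene ring joins C2 of a pyrazine ring, which shares N8 with a fused triazole ring. No bond forms or breaks: this is a biaryl-type turn through the plane. The turn takes place about C5-C2: the benzene ring with its ether arm stands on one side of that bond, the pyrazine and triazole pair on the other, and the pyridine and furan pair rides at the far end of the arm. Structures and energies were computed with OrbMol v2 (a neural network potential).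

An exam answer begins with the atoms that flank the moving bond. C1 and C3 lie in the benzene ring, C6 and N8 in the pyrazine ring. H4 sits on the methyl carbon attached to C3, H6 on C6 and H1 on C1, while N7 is the triazole nitrogen bonded to N8. Of the four atoms beside the axis, C1 bears a hydrogen, C3 bears a methyl group, C6 bears a hydrogen and N8 belongs to a fused ring. Going through the plane brings C3 past C6 and C1 past N8. A second flat form, C3 beside N8, was left out.

The drawing leaves several questions open. How far from the plane do the rings stand at each point, and do they reach it at the top? Which contacts tighten as the rings go by, and how tight do they get? Does the axis bond stretch, and does the angle C3-C5-C2 open? What does the passage cost, and does either end of the step lie lower than the other?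

Take the shape first. At the top the twist about C5-C2 comes to 0°; it is about 55° at the outset and about 60° at the finish. The torsion C3-C5-C2-N8 is 180° at the top. Where C3 passes C6, H4···H6 closes to 1.92 Å at the top. At the top, where C1 meets N8, H1···N7 is down to 2.00 Å. At the outset the angle C3-C5-C2 is 121°, at the top 124°, at the finish 121°. C5-C2 reads 1.50 Å at the top, against 1.48 Å at the outset and 1.48 Å at the finish.

Now the energies. Counting starts at the starting minimum, in gas-phase electronic energy, unless noted. The step requires a climb of 9.0 kcal/mol in electronic energy to the saddle point, and it carries a free energy barrier of 10.9 kcal/mol at 298 K (low modes after Grimme). One initial conformer underlies the barrier. End minus start is 0.0 kcal/mol in electronic energy, too little to call one the lower. The free energy of the step at 298 K comes to -0.1 kcal/mol. The potential approximates ωB97M-V with def2-TZVPD.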